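How far along its path does the saddle point of this step lie, and where does that place the step among others of its class?

Start at the reactant end of the path, before any bond has started to change. The molecule there is `COC[C:2]1=[CH:7][C@@H:4]([Si:3](C)(C)C)[CH:1]=[CH:6]1`, and the path ends at `COC[C:2]1=[CH:6][C@H:1]([Si:3](C)(C)C)[CH:4]=[CH:7]1`. As drawn, from left to right, this step is a [1,5]-sigmatropic shift of a silyl group around a cyclopentadiene ring.

The reactant has a five-membered carbon ring. Going round it, the atoms are C2, C7, C4, C1 and C6, and C6 is bonded back to C2. Two double bonds are drawn in this ring, C2-C7 and C1-C6, while C4-C7 and C6-C2 are drawn as single bonds. C4 is the saturated ring atom. It carries one hydrogen and the trimethylsilyl group, attached through Si3, which bears three methyl groups. C1 is the ring neighbour of C4 and carries one hydrogen. C7 stands on the other side of C4, and C6 on the other side of C1; each of these two atoms also carries one hydrogen. C2 has no hydrogen and bears the methoxymethyl group, attached through its methylene carbon. C2 stands opposite the neighbouring pair C1 and C4, two ring bonds from each of them.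

One bond breaks and one bond forms: Si3-C4 breaks, and Si3-C1 forms. The silicon atom therefore passes from C4 to the neighbouring ring atom C1, and it keeps its three methyl groups. Four ring bonds change order. C4-C7 rises to a double bond, and C6-C2 rises to a double bond. C1-C6 drops to a single bond, and C2-C7 drops to a single bond.

In the product, C1 is the saturated ring atom, carrying one hydrogen and the trimethylsilyl group, and C4 carries one hydrogen. The methoxymethyl group stays on C2, which now stands two ring bonds from the silicon-bearing carbon C1, as it stood two ring bonds from C4 in the reactant. Read without labels, the two structures have the same connections and opposite handedness at the silicon-bearing carbon, so they are drawn as mirror images.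

Counted from the minimum at the reactant end of the path, the energies are electronic, at B3LYP-D3(BJ)/def2-SVP in the gas phase; how far a bond has come is measured by the share made of its change in Wiberg bond order from end to end of the path. 14.9 kcal/mol is the barrier, -0.6 kcal/mol the reaction energy. At the saddle point Si3-C1 measures 2.20 Å (bond order 0.38) and Si3-C4 measures 2.20 Å (bond order 0.38). 50%: so far, on the mean, the two forming and breaking bonds have come at the saddle point; over 152 steps of the class, computed alike, the median is 51%, and the middle eight tenths run from 49% to 54%: this step lies at the lower edge of that span, within a point of its end. Cut in two at their median reaction energy, +1.4 kcal/mol, these steps part so: the half with the lower reaction energies has its saddle points at a median of 50%, the other half at 52%: in this class the bonds have come less far at the saddle points of the steps with the lower reaction energies; this step is of the half with the lower reaction energies. Its class beside two others computed alike, in the order of their median reaction energies; each gives that median and the median of how far the bonds have come at the saddle points: 120 steps of the kind a 1,3-dipolar cycloaddition of an azomethine imine to an alkene: -37.5 kcal/mol, 31%; 415 steps of the kind a 1,3-dipolar cycloaddition of a nitrone to an alkene: -20.9 kcal/mol, 39%; this step's own class, 152 steps: +1.4 kcal/mol, 51%. Within 3 points of the median of this step's class: there lie eight of ten or more of its steps, and so much a next step of the class has to allow for; less far the lower that next step's reaction energy.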